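`C=[C:9]([O:1]O)/[C:5](C)=[CH:4]\N>>C=[C:9]=[C:5](C)[CH:4](N)[O:1]O` is the first reaction, and `C1N[C@H]1[C@H:7]1C[NH:8]1>>C1N[C@H]1[C-:7]1C[NH2+:8]1` is the second reaction. How does the barrier of the hydroperoxy shift from carbon to carbon stand against that of the hydrogen shift from carbon to nitrogen in electronic energy and in free energy, and by how much does the gap between them move from the one kind to the other?

The reactant of the first reaction, `C=[C:9]([O:1]O)/[C:5](C)=[CH:4]\N`, is an open chain of four carbons in which two carbon-carbon double bonds are separated by one single bond, a diene. One end is an unlabelled methylene group, doubly bonded to C9. C9 also carries the hydroperoxy group, attached through O1, whose other neighbour is the oxygen that bears the hydrogen. C5 comes next along the chain and carries a methyl group. C4 is the other end of the chain; it is doubly bonded to C5 and bears one hydrogen and an amino group. Two bonds are exchanged at O1. C9-O1 breaks and C4-O1 forms, and the whole hydroperoxy group passes from C9 to C4 with its oxygen-oxygen bond and its hydrogen untouched. The carbon skeleton answers: C5-C4 drops to a single bond and C9-C5 rises to a double bond. The reacting atoms O1, C9, C5 and C4 form a ring of four at the transition state. The product, `C=[C:9]=[C:5](C)[CH:4](N)[O:1]O`, is an allene: C9 now holds two double bonds, one to the methylene group and one to C5. C4 has become a saturated carbon that carries C5, the amino group, the hydroperoxy group and its hydrogen. No hydrogen changes its place; each of the nine bonds to hydrogen drawn in the reactant is drawn again in the product.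

The reactant of the second reaction, `C1N[C@H]1[C@H:7]1C[NH:8]1`, consists of two aziridine rings joined by a single bond between one carbon of each. Each ring has three atoms, two carbons and one nitrogen, and each nitrogen bears one hydrogen. C7 is the ring carbon at the junction in one of them; it carries H7 and is bonded directly to N8 within its own ring. The other ring stays as drawn throughout and holds no labelled atom. The change is a shift of H7 between neighbours. C7-H7 breaks and N8-H7 forms. In the product, `C1N[C@H]1[C-:7]1C[NH2+:8]1`, C7 has three neighbours and a formal negative charge, and N8 has four, two of them hydrogens, and a formal positive charge. All ring bonds are drawn unchanged, and the count of bonds to hydrogen is eight on either side.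

The two cases are alike in several respects that the drawings show. Each is a rearrangement within one molecule in which one group lets go of a carbon and attaches to another atom of the same skeleton, and in each exactly one bond forms and one breaks. Each molecule carries nitrogen. They part in much else. The migrating group is a hydroperoxy group bound through oxygen in one case and a single hydrogen atom in the other; the receiving atom is a carbon two positions along the chain in one, the adjacent nitrogen in the other. The open-chain molecule shuffles its double bonds and ends neutral at every atom, whereas the two-ring molecule keeps all its bonds between heavy atoms and ends with two formal charges. Oxygen is present in one molecule alone. What is set side by side is one pair, whose drawings differ in many respects at once. Read off the drawings, one or more of the bonds that form or break in the second reaction end at a hydrogen atom, in the first reaction none does; both start from one molecule and end as one.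

All barriers here stand at ωB97M-V/def2-TZVP on geometries from B3LYP-D3(BJ)/def2-SVP in the gas phase; each barrier is counted from the minimum at the reactant end of the path. Zero-point and thermal terms come from a frequency calculation at B3LYP-D3(BJ)/def2-SVP, at 298.15 K. The barrier of the first reaction, kind by kind, in kcal/mol: 62.6 (electronic energy), 60.1 (with zero-point energy), 60.3 (enthalpy), 59.4 (free energy, harmonic, 1 atm), 59.7 (free energy, low modes after Grimme, 1 M). For the second reaction, in kcal/mol: 64.9 in electronic energy, 61.3 with zero-point energy, 61.3 as an enthalpy, 61.3 as a free energy (harmonic, 1 atm), 61.3 as a free energy (low modes after Grimme, 1 M). A move of the standard state from 1 atm to 1 M changes neither free-energy barrier: one species goes in and one saddle point comes out in each reaction. Apart from the standard state, the last step moves the first reaction's barrier by about +0.2 and the second's by about 0.0 kcal/mol: the low modes' treatment after Grimme.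

With the hydroperoxy shift set against the hydrogen shift, the first reaction's barrier less the second's is -2.3 kcal/mol in electronic energy and -1.6 kcal/mol in free energy (low modes after Grimme, 1 M): the gap moves by no more than 1.0 kcal/mol. For the hydrogen shift and the hydroperoxy shift in turn, adding zero-point energy moves the second reaction's barrier by -3.6 and the first reaction's by -2.5 kcal/mol: the second reaction's step is the lower by 1.1 kcal/mol. Counting bonds to hydrogen off the drawings gives nine in the hydroperoxide and eight in the linked aziridines; the first reaction has nine modes above 2,500 cm-1 in the reactant and nine at the saddle point; the second has eight and seven; in both the first count equals the number of bonds to hydrogen atoms. The bond C7-H7 is the one to hydrogen that breaks, and of the two zero-point steps the modes above 2,500 cm-1 give -0.4 in the first reaction and -4.7 kcal/mol in the second, 4.3 kcal/mol apart, the lower in the second reaction; all other modes together give -2.1 in the first and +1.1 kcal/mol in the second. Among pairs built like the hydroperoxy shift and the hydrogen shift, the zero-point step is the lower where a hydrogen is among the atoms whose bonds form or break, as in 79 of 100 pairs of this kind. The modes above 2,500 cm-1 are the stretches of the bonds to hydrogen; in the second reaction the hydrogen whose bond breaks has no such stretch at the saddle point, and that stretch's zero-point energy comes off the barrier. For the hydroperoxy shift through its ring of four reacting atoms, -2.5 kcal/mol is the first reaction's zero-point step; the 2,894 reactions from one molecule with no hydrogen among the atoms whose bonds form or break, whose changing bonds close a ring of four, have a median of -1.9, with the first tenth at -3.3 and the last at -0.8 kcal/mol: it lies between the two tenths. As for the carbon-to-nitrogen hydrogen shift in the linked aziridines, among the 624 reactions from one molecule, where a hydrogen goes from carbon to nitrogen, the zero-point step has a median of -3.9 and its first and last tenth at -4.9 and -3.1 kcal/mol: the second reaction's, -3.6 kcal/mol, lies between these two tenths.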